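`C1CCC([C:2]([CH:6]=[C:10]=[O:7])=[O:3])C1.C[C:5]#[CH:8]`

In both reactions the alkyne `C#CC` meets the same reacting chain: O3 on C2, C2 on C6, and C6 on the ketene carbon C10. The labelled reaction of the first member shows that chain and its fate: `C1CCC([C:2]([CH:6]=[C:10]=[O:7])=[O:3])C1.C[C:5]#[CH:8]>>C[c:5]1[c:10](=[O:7])[cH:6][c:2](C2CCCC2)[o:3][cH:8]1`. Two bonds form in this step. O3-C8 joins the carbonyl oxygen to the hydrogen-bearing carbon of the alkyne, and C10-C5 joins the ketene carbon to the methyl-bearing carbon. Along the way C2-C6 rises to a double bond, O3-C2 drops to a single bond, C6-C10 drops to a single bond and C8-C5 drops to a double bond. The one difference is the group on C2: a cyclopentyl group in `[O:7]=[C:10]=[CH:6][C:2](=[O:3])C1CCCC1`, a 4-bromophenyl group in `[O:7]=[C:10]=[CH:6][C:2](=[O:3])c1ccc(Br)cc1`. The products, each with a new six-membered ring, are `C[c:5]1[cH:8][o:3][c:2](C2CCCC2)[cH:6][c:10]1=[O:7]` and `C[c:5]1[cH:8][o:3][c:2](-c2ccc(Br)cc2)[cH:6][c:10]1=[O:7]`. C2 gains no new bond, yet its bonds to O3 and C6 change order. The group therefore stands on an atom directly next to O3, one end of the new bond O3-C8, while C10, one end of the other new bond, lies two bonds from C2.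

Does a change at this position reach the barrier? Does it touch O3-C8, and then C10-C5? Does it alter where the step ends? What follows is electronic energy at ωB97M-V/def2-TZVP on geometries from B3LYP-D3(BJ)/def2-SVP in the gas phase wherever nothing else is named, with each barrier counted from the separated molecules. As computed, from the cyclopentyl member to the 4-bromophenyl member the barrier in electronic energy above the separated molecules at ωB97M-V/def2-TZVP//B3LYP-D3(BJ)/def2-SVP in the gas phase goes down by 1.3 kcal/mol, from 25.8 kcal/mol to 24.5 kcal/mol.

The transition states of the two members now stand side by side. By bond order is meant the Wiberg bond order in the IAO basis, by charge the IAO charge, at B3LYP-D3(BJ)/def2-SVP. On the place of this saddle point along the path, the transition state is early in both members. Next to ask about is O3-C8, whose oxygen is bonded to C2. Then comes C10-C5, and then the charges on O3, C10, C8 and C5. How far has each bond come in the two members, and what charge does each atom carry? Set against each other, the two members are about the same in the share of its change in bond order that O3-C8 has made, the share of its change in bond order that C10-C5 has made, the charge on O3, the charge on C10, the charge on C8 and the charge on C5, all at the transition state.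

The end of the step remains to be compared. Both members close the same ring through O3, C2, C6, C10, C5 and C8. For the step as a whole, the calculation finds that the reaction energy in electronic energy between the separate, relaxed molecules of the two sides at ωB97M-V/def2-TZVP//B3LYP-D3(BJ)/def2-SVP in the gas phase for the cyclopentyl member, -56.3 kcal/mol, and that for the 4-bromophenyl member, -55.4 kcal/mol, are about the same. A second comparison of the two barriers closes the account: the barrier in electronic energy above the separated molecules at B3LYP-D3(BJ)/def2-SVP in the gas phase for the cyclopentyl member, 18.1 kcal/mol, is higher than that for the 4-bromophenyl member, 16.3 kcal/mol.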